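Look at `[H]/N=[C:5](/[NH:7][C:2](=C)C)[NH:3]N>>C=[C:2](C)[NH:3]N.N=[C:5]=[NH:7]`. N3-C2 has to form, while N7-C2 and N3-C5 have to break. N7-C5 rises to a double bond.

Reading the drawing, C2 carries a methyl group and a methylene end in reactant and product alike, and N3 keeps its amino group. C2 trades N7 for N3 as its nitrogen partner. C5 starts with three nitrogens around it and ends with two, which leaves `N=C=N` on one side and `C=C(C)NN` on the other.

The calculation locates a saddle point for this exchange, and there the reacting atoms form a ring of four atoms: C2, N3, C5 and N7. That saddle point and the minima on both sides were optimised at B3LYP-D3(BJ)/def2-SVP. Every other level below is a single point on those geometries. How high is the barrier at each level? How far apart do the numbers lie, and what does the dispersion term contribute?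

What follows is electronic energy at B3LYP-D3(BJ)/def2-SVP in the gas phase wherever nothing else is named, with each barrier counted from the minimum at the reactant end of the path.

Take the dispersion term on its own. At B3LYP-D3(BJ)/def2-SVP, in electronic energy, the D3(BJ) dispersion term lowers the barrier, counted from the minimum at the reactant end of the path, by 1.3 kcal/mol. Now a change of level for this saddle point. Going from B3LYP-D3(BJ)/def2-SVP to M06-2X/def2-TZVP//B3LYP-D3(BJ)/def2-SVP, in electronic energy in the gas phase, moves the barrier, counted from the minimum at the reactant end of the path, by 0.8 kcal/mol, which counts as about the same. One further single point remains to be looked at. Going from B3LYP-D3(BJ)/def2-SVP to ωB97M-V/def2-TZVP//B3LYP-D3(BJ)/def2-SVP, in electronic energy in the gas phase, lowers the barrier, counted from the minimum at the reactant end of the path, by 2.2 kcal/mol.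

Now the barriers themselves, in that order, with the geometry's own level in front. In the calculation, the reactant has to get over a 70.9 kcal/mol barrier in electronic energy above the minimum at the reactant end of the path at B3LYP-D3(BJ)/def2-SVP in the gas phase. With the dispersion term left off, the figure is a 72.2 kcal/mol barrier in electronic energy above the minimum at the reactant end of the path at B3LYP/def2-SVP//B3LYP-D3(BJ)/def2-SVP in the gas phase. The next single point puts the crossing at a 70.1 kcal/mol barrier in electronic energy above the minimum at the reactant end of the path at M06-2X/def2-TZVP//B3LYP-D3(BJ)/def2-SVP in the gas phase. The remaining one has a 68.8 kcal/mol barrier in electronic energy above the minimum at the reactant end of the path at ωB97M-V/def2-TZVP//B3LYP-D3(BJ)/def2-SVP in the gas phase.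

What separates the two ends of the path? The calculation has a reaction energy in electronic energy between the minima at the two ends of the path at B3LYP-D3(BJ)/def2-SVP in the gas phase that comes to 17.4 kcal/mol. With the dispersion term left off, there stands a reaction energy in electronic energy between the minima at the two ends of the path at B3LYP/def2-SVP//B3LYP-D3(BJ)/def2-SVP in the gas phase that comes to 16.6 kcal/mol. Next comes a reaction energy in electronic energy between the minima at the two ends of the path at M06-2X/def2-TZVP//B3LYP-D3(BJ)/def2-SVP in the gas phase that comes to 16.2 kcal/mol. The remaining single point has a reaction energy in electronic energy between the minima at the two ends of the path at ωB97M-V/def2-TZVP//B3LYP-D3(BJ)/def2-SVP in the gas phase that comes to 16.6 kcal/mol.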